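Right, the structures first. One path as drawn is `CC(C)(C)[C:5]([CH:1]=[CH2:2])=[CH2:7].FC(F)[CH:9]=[O:6]>>CC(C)(C)[C:5]1=[CH:1][CH2:2][O:6][C@H:9](C(F)F)[CH2:7]1`. In `CC(C)(C)[C:5]([CH:1]=[CH2:2])=[CH2:7]` the tert-butyl group sits on C5, an inner carbon of the diene. C5 is bonded to C1 and to C7, and C1 carries C2. So C2 and C7 are the two methylene ends. C7 is one bond from C5, and C2 is two bonds from it. In `FC(F)[CH:9]=[O:6]` the difluoromethyl group sits on C9, the carbonyl carbon, and O6 is the other end of that double bond.

Now I see the fork. C9 and O6 have to land on C2 and C7, and there are two ways to pair them. In the meta pairing, C7-C9 and C2-O6 form, giving `CC(C)(C)[C:5]1=[CH:1][CH2:2][O:6][C@H:9](C(F)F)[CH2:7]1`. In the para pairing, C2-C9 and C7-O6 form, giving `CC(C)(C)[C:5]1=[CH:1][CH2:2][C@@H:9](C(F)F)[O:6][CH2:7]1` on the exo path and `CC(C)(C)[C:5]1=[CH:1][CH2:2][C@H:9](C(F)F)[O:6][CH2:7]1` on the endo path. These two drawings are mirror images, and each path gives both enantiomers. Either way the product holds a ring of six atoms. In the same step C9-O6, C1-C2 and C5-C7 drop to single bonds and C1-C5 rises to a double bond. Each pairing has an endo path and an exo path, so I have four paths from the same two molecules.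

I put my questions down now. Which barrier goes with which pairing? Does endo against exo matter within a pairing? How far have the new bonds come at each transition state?

I fix one convention before going on: by bond order is meant the Wiberg bond order in the IAO basis, by charge the IAO charge, at B3LYP-D3(BJ)/def2-SVP.

I start with endo meta. Its saddle point has C7-C9 at 2.01 Å and C2-O6 at 2.12 Å at the transition state of the endo meta path. Now the energies. Unless the sentence names something else, read every energy as electronic energy at ωB97M-V/def2-TZVP on geometries from B3LYP-D3(BJ)/def2-SVP in the gas phase and every barrier as measured from the separated molecules. It has a barrier of 16.4 kcal/mol in electronic energy above the separated molecules at ωB97M-V/def2-TZVP//B3LYP-D3(BJ)/def2-SVP in the gas phase on the endo meta path.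

Next, exo meta. The optimised structure holds C7-C9 at 2.03 Å and C2-O6 at 2.11 Å at the transition state of the exo meta path. It has a barrier of 16.2 kcal/mol in electronic energy above the separated molecules at ωB97M-V/def2-TZVP//B3LYP-D3(BJ)/def2-SVP in the gas phase on the exo meta path.

I move to the para pairing, exo shape first. The saddle point shows C2-C9 at 2.06 Å and C7-O6 at 2.08 Å at the transition state of the exo para path. It has a barrier of 17.7 kcal/mol in electronic energy above the separated molecules at ωB97M-V/def2-TZVP//B3LYP-D3(BJ)/def2-SVP in the gas phase on the exo para path.

Then endo para. I find C2-C9 at 2.02 Å and C7-O6 at 2.11 Å at the transition state of the endo para path. It has a barrier of 17.2 kcal/mol in electronic energy above the separated molecules at ωB97M-V/def2-TZVP//B3LYP-D3(BJ)/def2-SVP in the gas phase on the endo para path.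

Time to set the meta paths side by side. The barrier in electronic energy above the separated molecules at ωB97M-V/def2-TZVP//B3LYP-D3(BJ)/def2-SVP in the gas phase of the exo meta path and that of the endo meta path lie 0.2 kcal/mol apart, which counts as about the same. The exo meta path and the endo meta path lie too close to name a winner.

Across all four paths I read a range of 1.5 kcal/mol between the lowest and the highest value of the barrier in electronic energy above the separated molecules at ωB97M-V/def2-TZVP//B3LYP-D3(BJ)/def2-SVP in the gas phase in the series. Now I keep the exo shape and change the pairing: going from the exo para path to the exo meta path lowers the barrier in electronic energy above the separated molecules at ωB97M-V/def2-TZVP//B3LYP-D3(BJ)/def2-SVP in the gas phase by 1.5 kcal/mol, from 17.7 kcal/mol to 16.2 kcal/mol. Crossing both the pairing and the shape, the barrier in electronic energy above the separated molecules at ωB97M-V/def2-TZVP//B3LYP-D3(BJ)/def2-SVP in the gas phase on the exo para path, 17.7 kcal/mol, is higher than that on the endo meta path, 16.4 kcal/mol.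

Which new bond has come further on the meta paths? At the transition state of the endo meta path, C7-C9 is further along than C2-O6. For the other shape, at the transition state of the exo meta path, C7-C9 is further along than C2-O6.

What charges do the carbonyl atoms carry, meta against para, both endo? I read C9 with a charge of 0.13 e at the transition state of the endo meta path and O6 with a charge of -0.45 e. Across the fork stand C9 with a charge of 0.13 e at the transition state of the endo para path and O6 with a charge of -0.45 e.

Where do the transition states stand along the paths? The transition state is early in all four paths.

That leaves the products of the fork. In rising order of the reaction energy in electronic energy between the separate, relaxed molecules of the two sides at ωB97M-V/def2-TZVP//B3LYP-D3(BJ)/def2-SVP in the gas phase: the exo para path, -36.9 kcal/mol, and the endo para path, -36.8 kcal/mol, and the endo meta path, -36.2 kcal/mol, and the exo meta path, -36.2 kcal/mol, about the same. The gap between the two para products can only come from the conformers computed.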